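`C[Si](C)(C)C[C@@H:3]1[CH:6]=[CH:9][CH2:5]1`

The bonds that change here are C3-C5, C3-C6, C9-C5 and C6-C9, and you read all four off this reaction: `C[Si](C)(C)C[C@@H:3]1[CH:6]=[CH:9][CH2:5]1>>C[Si](C)(C)C/[CH:3]=[CH:6]\[CH:9]=[CH2:5]`. As drawn, from left to right, this step is an electrocyclic ring opening of a cyclobutene.

What do you have on the left? A four-membered carbon ring with one double bond, the one between C6 and C9. Each of these two carbons bears one hydrogen. C5 is a ring methylene: two hydrogens and no other group. C3 is the one substituted ring carbon. It bears one hydrogen and a trimethylsilylmethyl group, which is a methylene joined to a silicon atom with three methyl groups on it. C3 is also the stereocentre of the molecule as drawn.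

Which bond is lost? C3-C5, the single bond between the two ring carbons outside the double bond. C3-C5 breaks, and that is the one bond on the drawing that goes altogether. Does any new link appear between carbons that were apart? The answer is in the ring itself: C3-C6 and C9-C5 are already single bonds on the left. C3-C6 rises to a double bond, C9-C5 rises to a double bond, and C6-C9 drops to a single bond.

What stands on the right, then? An open chain of four carbons, a diene, with C5 as its methylene end and C3 as a doubly bonded carbon, no longer a stereocentre, that bears its hydrogen and the trimethylsilylmethyl group. Every reacting carbon has the same hydrogens on both sides of the arrow. As drawn, the new C3-C6 double bond has the trimethylsilylmethyl group and C9 on the same side.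

Counted from the reactant at its lowest located minimum; in this class one molecule passes through the saddle point; all at B3LYP-D3(BJ)/def2-SVP in the gas phase, the geometries and harmonic frequencies too. Vibrations keep half a quantum each even at absolute zero: the zero-point energy; its change on the way to the saddle point goes into the barrier. In electronic energy 38.5 kcal/mol, with zero-point energy 36.7 kcal/mol: this reaction's correction comes to -1.8 kcal/mol. Four in five of 208 counted reactions of the class show a correction from -2.1 kcal/mol to -1.6 kcal/mol, median -1.8 kcal/mol. Among these reactions a correction of -1.8 kcal/mol brought the electronic barrier to the one with zero-point energy, within a margin of 0.3 kcal/mol, in at least four cases in five. For this reaction the median correction gives 36.7 kcal/mol, the computed barrier 36.7 kcal/mol: a gap of 0.0 kcal/mol, inside the margin.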